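We begin with what the forecaster could see: two structures and the bonds that change. What it could not see is any number of the calculation, whether energy, length or bond order. Let us put the step on the board as it saw it: `C[C:10](C)=[CH:9]C(F)(F)F.C1CC1[C:4](=[O:3])[O:6][OH:7]>>C[C:10]1(C)[C@@H:9](C(F)(F)F)[O:7]1.C1CC1[C:4]([OH:3])=[O:6]`. As drawn, from left to right, this step is an epoxidation of an alkene by a peracid (the Prilezhaev reaction). Partner A is `C[C:10](C)=[CH:9]C(F)(F)F`, which bears C9 and C10, and partner B is `[O:3]=[C:4]([O:6][OH:7])C1CC1`, which bears O3, C4, H7, O6 and O7. C10 carries two methyl groups, and C9 carries one hydrogen and the trifluoromethyl group. O7 is joined to O6 and H7, and C4 holds O6 and the doubly bonded O3. As drawn, C10-O7 and C9-O7 form, O7-O6 and O7-H7 break, and H7-O3 forms.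

The forecaster reasoned that the alkene acts as the nucleophile and the peroxide oxygen as the electrophile. It reasoned that the two methyl groups on C10 would push electron density into the double bond. It argued that the trifluoromethyl group on C9 would pull density out of that same bond. So the forecaster expected a barrier above that of a plain trisubstituted alkene. It thought that the entropic cost of bringing two molecules together should also count in the free energy.

For the geometry, the forecaster expected C10 with its two methyl groups to carry positive character best. O7 should then lean toward C9, and the forecaster expected C9-O7 to be the shorter forming bond. The forecaster pictured O7-O6 as stretched and not yet severed. It reasoned that an electron-poor alkene would demand advanced bonding before the peroxide lets go. So the transition state should be central.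

Now to the saddle point. The optimised structure has a C9-O7 distance of 1.97 Å at the transition state. The forecast of 2.05 Å for C9-O7 proved 0.08 Å too long, which counts as a hit. The other forming carbon-oxygen bond shows a C10-O7 distance of 2.15 Å. The peroxide bond starts from an O7-O6 distance of 1.43 Å at the reactant end of the path and stands at an O7-O6 distance of 1.85 Å at the transition state. The forecast of 1.85 Å for O7-O6 proved exactly right, which counts as a hit. Then H7. H7-O3 at the transition state, 1.57 Å, is longer than O7-H7, 1.02 Å.

We turn to the electrons at this point. The charges are IAO charges and the bond orders are of Wiberg's kind, in the IAO basis, at B3LYP-D3(BJ)/def2-SVP. The bond order of C10-O7 at the transition state, 0.25, is smaller than that of C9-O7, 0.37. The bond order of O7-H7 at the transition state, 0.69, is larger than that of O7-O6, 0.50. How far has each bond come on its way? O7-O6 has covered 49% of the way to its product bond order at the transition state, and C9-O7 has covered 39% of the way to its product bond order. O7-H7 has covered 14% of the way to its product bond order, while H7-O3 has covered 17% of the way to its product bond order. Along the path H7-O3 and O7-H7 change together, and the path runs in one stage. The several forming and breaking bonds have made 29% of their change in bond order on average at the transition state. The blind forecast that the transition state would be central does not hold: the transition state is early.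

What does it cost to reach this structure? Energies are given in free energy (harmonic, 1 atm) at PBE0-D3(BJ)/def2-TZVP//B3LYP-D3(BJ)/def2-SVP in the gas phase and a barrier is counted from the separated molecules, unless something else is named. We start with the electronic side, split by partner. The 2.3 kcal/mol of electronic energy to distort partner A, the 28.7 kcal/mol of electronic energy to distort partner B and the electronic interaction energy of -17.7 kcal/mol between them add up to the barrier of 13.3 kcal/mol in electronic energy above the separated molecules at B3LYP-D3(BJ)/def2-SVP in the gas phase. From end to end, the step has a reaction energy of -48.3 kcal/mol at PBE0-D3(BJ)/def2-TZVP//B3LYP-D3(BJ)/def2-SVP in the gas phase, in free energy (harmonic, 1 atm), between the separate, relaxed molecules of the two sides. The climb to the saddle point comes out as a barrier of 30.0 kcal/mol at PBE0-D3(BJ)/def2-TZVP//B3LYP-D3(BJ)/def2-SVP in the gas phase, in free energy (harmonic, 1 atm), above the separated molecules. The blind forecast of 26.0 kcal/mol for the barrier in free energy (harmonic, 1 atm) above the separated molecules at PBE0-D3(BJ)/def2-TZVP//B3LYP-D3(BJ)/def2-SVP in the gas phase proved 4.0 kcal/mol too low.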